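`COC(=O)[C:4]1=[C:1](c2ccc(Br)cc2)[N:8](C)[C:6](=[O:2])[C:10]1=[O:9]>>COC(=O)[C:4](/[C:1](c1ccc(Br)cc1)=[N:8]/C)=[C:10]=[O:9].[C-:6]#[O+:2]`

`COC(=O)[C:4]1=[C:1](C(F)(F)F)[N:8](C)[C:6](=[O:2])[C:10]1=O>>COC(=O)[C:4](/[C:1](C(F)(F)F)=[N:8]/C)=[C:10]=O.[C-:6]#[O+:2]`

As drawn, from left to right, either reaction is a loss of carbon monoxide from a pyrrole-2,3-dione to an imidoylketene.

The 4-bromophenyl member and the trifluoromethyl member start from the same core: a five-membered ring of C4, C1, N8, C6 and C10. N8 carries a methyl group and C4 carries a methyl ester. C4 and C1 are joined by a double bond. C6 is the amide carbonyl carbon, bonded to N8 and holding O2, and C10 is a ketone carbonyl carbon, bonded to C4.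

The same change is drawn in both members. Two bonds break, N8-C6 and C6-C10, and that takes C6 out of the ring with O2 still on it. No bond forms between atoms that were apart. What remains of the ring opens into a chain and its double bonds shift: N8-C1 rises to a double bond, C4-C1 drops to a single bond, and C10-C4 rises to a double bond. C10 keeps its oxygen, so that end of the chain is a ketene. The other end is an imine with the methyl group on N8, and the ester stays on C4. The second product is carbon monoxide, made of C6 and O2 and drawn with a triple bond.

The one group that differs sits on C1: a 4-bromophenyl ring in one member, a trifluoromethyl group in the other. C1 is at neither end of a breaking bond. It stands next to N8, an end of the N8-C6 bond, and its own bonds to N8 and C4 are the ones drawn with a new order.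

A barrier means, for both members, the height above the reactant at its lowest located minimum; the barriers are given in electronic energy, all of them at B3LYP-D3(BJ)/def2-SVP; a gap is called only where it is larger than 1.0 kcal/mol; no structure is optimised anew in the solvent model: the geometries are the gas-phase ones.

In the gas phase the calculation gives 45.7 kcal/mol for the 4-bromophenyl member and 43.3 kcal/mol for the trifluoromethyl member; the trifluoromethyl member's is the lower by 2.4 kcal/mol.

In a conductor-like polarizable continuum model of acetonitrile one finds a barrier of 51.1 kcal/mol for the 4-bromophenyl member and of 47.0 kcal/mol for the trifluoromethyl member; between the two lies a gap of 4.1 kcal/mol, the trifluoromethyl member being the lower.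

The barriers move by +5.4 kcal/mol for the 4-bromophenyl member and by +3.7 kcal/mol for the trifluoromethyl member between the gas phase and the conductor-like model of acetonitrile; the gap between the two, counted as the trifluoromethyl member's barrier less the 4-bromophenyl member's, changes from -2.4 kcal/mol to -4.1 kcal/mol, by 1.7 kcal/mol.

For the 202 pairs counted in this class, which 139 reactions make up, the sizes of the moves have these medians: 5.0 kcal/mol for a barrier, 0.7 kcal/mol for a gap; for eight of ten gaps the move is 1.6 kcal/mol or less; where the gap is called in the gas phase, in 139 pairs, the order holds in the conductor-like model of acetonitrile in 125, turns in none and is too close to call in 14; the count takes in this pair too.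

When a further pair of the class is taken up, the estimate of the gap in the conductor-like model of acetonitrile is the gap in the gas phase, to within 1.6 kcal/mol in eight cases of ten; a barrier by itself moves by 5.0 kcal/mol in the median, at least twice as far as a gap (0.7 kcal/mol); how true the continuum model is lies outside these numbers.

With 1.7 kcal/mol, the move of this pair's gap lies beyond the allowance of 1.6 kcal/mol; the pair's order holds: the trifluoromethyl member has the lower barrier in the gas phase and in the conductor-like model of acetonitrile.

How often such an estimate holds was counted on some computed cases of the class; for further cases it may hold less often.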